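`O=C1CC/[N+:1](=[CH:2]/c2ccc(Br)cc2)[N-:3]1.C[CH:5]=[O:6]`

What happens to the barrier of this ring closure when the group on C2 is changed?

Let us start at that one position. The group on C2 is the only thing varied, and four groups are tried there: 4-bromophenyl, phenyl, 4-fluorophenyl and cyclobutyl. Here is the reaction for the 4-bromophenyl member, with the reacting atoms labelled: `O=C1CC/[N+:1](=[CH:2]/c2ccc(Br)cc2)[N-:3]1.C[CH:5]=[O:6]>>C[C@H:5]1[N:3]2C(=O)CC[N:1]2[C@@H:2](c2ccc(Br)cc2)[O:6]1`.

Read it slowly, one molecule at a time. The dipole `O=C1CC/[N+:1](=[CH:2]/c2ccc(Br)cc2)[N-:3]1` contains a five-membered ring made of a carbonyl group, two methylene groups and two nitrogens. N1 bears a formal positive charge and a double bond to C2. N3 bears a formal negative charge and sits next to the carbonyl carbon. C2 carries one hydrogen and the varied group. The aldehyde `C[CH:5]=[O:6]` has a double bond between C5 and O6, and a methyl group on C5.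

Three atoms of the dipole react, C2, N1 and N3, and both C5 and O6 of the aldehyde. Two bonds form: C2-O6 and N3-C5. C2-N1 drops to a single bond, and O6-C5 drops to a single bond. The formal charges on N1 and N3 are gone in the product. That product, `C[C@@H]1O[C@H](c2ccc(Br)cc2)N2CCC(=O)N12`, has two five-membered rings that share a nitrogen-nitrogen bond.

Now set the members beside each other. The phenyl dipole is `O=C1CC/[N+:1](=[CH:2]/c2ccccc2)[N-:3]1`, the 4-fluorophenyl dipole is `O=C1CC/[N+:1](=[CH:2]/c2ccc(F)cc2)[N-:3]1`, and the cyclobutyl dipole is `O=C1CC/[N+:1](=[CH:2]/C2CCC2)[N-:3]1`. One aldehyde serves all four. In every member the varied group is bound directly to C2, one of the atoms that gains a new bond, and it is bound to none of the other reacting atoms.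

As drawn, the members fall into two groups. In three of them a benzene ring is joined to C2. The phenyl member has hydrogen on the ring carbon opposite that attachment, the 4-fluorophenyl member has fluorine there, and the 4-bromophenyl member has bromine. Within this group, then, the difference lies on that one ring carbon, apart from the reacting atoms. The cyclobutyl member carries a saturated ring of four carbons instead, with no benzene ring and no halogen.

That leaves several questions to carry forward. How high is the barrier in each member? Do the three members with a benzene ring differ among themselves? Where does the cyclobutyl member stand? And which other quantity changes from member to member along with the barrier?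

A word on the energies before we look at any.

The setting, unless another is named: electronic energy, ωB97M-V/def2-TZVP//B3LYP-D3(BJ)/def2-SVP, the gas phase, with a barrier measured from the separated molecules.

The calculation ranks the four members in rising order of the barrier in electronic energy above the separated molecules at ωB97M-V/def2-TZVP//B3LYP-D3(BJ)/def2-SVP in the gas phase: the cyclobutyl member, 3.7 kcal/mol; the 4-bromophenyl member, 6.5 kcal/mol, and the phenyl member, 6.5 kcal/mol, and the 4-fluorophenyl member, 6.7 kcal/mol, about the same. The spread across the series comes out as a range of 3.0 kcal/mol between the lowest and the highest value of the barrier in electronic energy above the separated molecules at ωB97M-V/def2-TZVP//B3LYP-D3(BJ)/def2-SVP in the gas phase in the series.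

Let us take the other quantities one at a time. The reaction energy comes next, counted from the dipole and the aldehyde to the product. Here the members stand in rising order of the reaction energy in electronic energy between the separate, relaxed molecules of the two sides at ωB97M-V/def2-TZVP//B3LYP-D3(BJ)/def2-SVP in the gas phase: the cyclobutyl member, -27.1 kcal/mol; the 4-bromophenyl member, -24.5 kcal/mol, and the phenyl member, -24.4 kcal/mol, and the 4-fluorophenyl member, -24.3 kcal/mol, about the same.

Now go to the geometry of the saddle point. How long are the two forming bonds, C2-O6 and N3-C5, in each member? The optimised structures have lengths of 1.99 Å for C2-O6 and 1.88 Å for N3-C5 at the transition state of the 4-bromophenyl member, and lengths of 2.00 Å for C2-O6 and 1.88 Å for N3-C5 at the transition state of the phenyl member. For the other two members there are lengths of 1.99 Å for C2-O6 and 1.88 Å for N3-C5 at the transition state of the 4-fluorophenyl member, and lengths of 1.99 Å for C2-O6 and 1.90 Å for N3-C5 at the transition state of the cyclobutyl member.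

Lengths are one view of these two bonds. The second view needs a definition. Bond orders are Wiberg bond orders in the IAO basis, at B3LYP-D3(BJ)/def2-SVP.

How far have the two forming bonds come, taken as a mean? In the calculation, on average the two forming bonds stand at 44% of their change in bond order at the transition state of the 4-bromophenyl member, and on average the two forming bonds stand at 44% of their change in bond order at the transition state of the phenyl member. For the remaining pair, on average the two forming bonds stand at 44% of their change in bond order at the transition state of the 4-fluorophenyl member, and on average the two forming bonds stand at 44% of their change in bond order at the transition state of the cyclobutyl member.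

Where does the saddle point lie along the path? The transition state is central in all four members.

One question remains: how evenly do the two bonds change? The quantity for that is the synchronicity, and the calculation assigns a synchronicity of 0.81 at the transition state of the 4-bromophenyl member and a synchronicity of 0.81 at the transition state of the phenyl member. The other two structures carry a synchronicity of 0.81 at the transition state of the 4-fluorophenyl member and a synchronicity of 0.82 at the transition state of the cyclobutyl member.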